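The forecaster thought of a high-energy dipole and an alkene activated by its amide group on seeing `CCC[C:3]#[N+:2][S-:8].CNC(=O)[CH:4]=[CH2:5]>>CCC[C:3]1=[N:2][S:8][C@@H:4](C(=O)NC)[CH2:5]1`. As drawn, from left to right, this step is a 1,3-dipolar cycloaddition of a nitrile sulfide to an alkene. Partner A is `CCC[C:3]#[N+:2][S-:8]`, which bears N2, C3 and S8, and partner B is `[CH2:5]=[CH:4]C(=O)NC`, which bears C4 and C5.

Read the drawing slowly before asking about energy. Partner A is a chain of three atoms with a propyl group on C3: C3 is triple-bonded to N2, N2 carries a positive charge and S8 at the other end carries a negative one. Partner B has a double bond between C4 and C5, with the methylamide group on C4 and nothing but hydrogens on C5. The product has a five-membered ring. In it C3 is joined to C5 and S8 is joined to C4, the drawn charges are gone, and C4 is a stereocentre. So two new bonds have to form, C3-C5 and S8-C4. C3-N2, drawn triple in partner A, is drawn double in the product, and C5-C4, drawn double in partner B, drops to a single bond.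

The forecaster expected a strongly downhill step once the new ring was closed. It reasoned that such a step should have a transition state resembling the reactants, and that this would make it early. The forecaster expected both forming bonds to be still long at that point. It argued that a hard carbon end meeting a soft terminal carbon should pull C3-C5 in, but that reason is mistaken, since hard centres pair best with hard ones and soft with soft. The forecaster reasoned that S8-C4 should stay the longer of the two, since sulfur was large and bonds to it would be long anyway. The climb from the complex of the two partners should be eased by the high energy of the dipole and the activated alkene, the forecaster argued.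

Now to the calculated structure. The saddle point carries a single imaginary frequency of 348i cm-1. The path runs in one stage. Of the stretching of the two forming bonds in the imaginary mode, C3-C5 makes up 82%. At that point the first question is how long the two contacts are. The optimised structure has C3-C5 at 2.18 Å at the transition state. The forecast of 2.20 Å for C3-C5 is 0.02 Å longer than the calculated value and counts as a hit. The sulfur side shows S8-C4 at 2.81 Å. The forecast of 2.50 Å for S8-C4 is 0.31 Å shorter than the calculated value. In the finished ring the two bonds come to C3-C5 at 1.52 Å at the product end of the path and S8-C4 at 1.87 Å.

The charges are IAO charges and the bond orders are of Wiberg's kind, in the IAO basis, at B3LYP-D3(BJ)/def2-SVP. How much bonding do the two new contacts already hold? The new bonds carry a C3-C5 bond order of 0.31 at the transition state and an S8-C4 bond order of 0.22. The bonds already there in the partners stand at a C3-N2 bond order of 2.18 and a C5-C4 bond order of 1.62. C3-C5 has covered 31% of the way to its product bond order, and S8-C4 has covered 23% of the way to its product bond order. The two forming bonds have made 27% of their change in bond order on average. As to where the saddle point lies on the path, the blind forecast that the transition state would be early holds: the saddle point is early.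

What happens to the charge at the sulfur end? The path goes from a charge of -0.17 e on S8 at the reactant end of the path to a charge of 0.00 e on S8 at the transition state. On the carbon end the same reading gives a charge of 0.15 e on C3 at the reactant end of the path and a charge of 0.13 e on C3 at the transition state. Counted by partner, partner A has given up 0.06 e of charge at the transition state, and partner B has taken up 0.06 e of charge at the transition state. The orbitals of the separate partners belong here too. Pairing them up, the gap from the HOMO of partner B to the LUMO of partner A at B3LYP-D3(BJ)/def2-SVP, 6.7 eV, is larger than the gap from the HOMO of partner A to the LUMO of partner B at B3LYP-D3(BJ)/def2-SVP, 4.7 eV.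

Energy is the last thing to look at. Unless something else is named, an energy here is an electronic energy at ωB97M-V/def2-TZVP on geometries from B3LYP-D3(BJ)/def2-SVP in the gas phase, and a barrier is counted from the complex of the two partners. The whole step comes out at a -37.1 kcal/mol reaction energy in electronic energy between the minima at the two ends of the path at ωB97M-V/def2-TZVP//B3LYP-D3(BJ)/def2-SVP in the gas phase. Reshaping the partners for the transition state has a cost, and the electronic distortion energy of partner A at B3LYP-D3(BJ)/def2-SVP in the gas phase, 13.7 kcal/mol, is larger than that of partner B, 4.2 kcal/mol. Against that cost stands an electronic interaction energy of -19.1 kcal/mol between the two distorted partners at the transition state at B3LYP-D3(BJ)/def2-SVP in the gas phase. What remains is the height of the climb itself. The barrier in electronic energy above the complex of the two partners in the gas phase, always with the saddle point and the minima on both sides as optimised at B3LYP-D3(BJ)/def2-SVP, comes to 14.4 kcal/mol at B3LYP-D3(BJ)/def2-SVP, 15.0 kcal/mol at B3LYP-D3(BJ)/def2-TZVP, 18.4 kcal/mol at M06-2X/6-311+G(d,p), 13.2 kcal/mol at PBE0-D3(BJ)/def2-TZVP and 17.9 kcal/mol at ωB97M-V/def2-TZVP. The blind forecast of 12.0 kcal/mol for the barrier in electronic energy above the complex of the two partners at ωB97M-V/def2-TZVP//B3LYP-D3(BJ)/def2-SVP in the gas phase lies 5.9 kcal/mol under the calculated value.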